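`C[C@@:2]12[C@@H](C(F)(F)F)[C@H](C#N)[C@@H:3]([N:8]=[N:6]1)[N:9]=[N:5]2`

A: On C2 sit a methyl group and the ring nitrogens N5 and N6; C3 carries a hydrogen and the ring nitrogens N8 and N9. The carbon next to C2 bears the trifluoromethyl group, and the carbon next to C3 bears the cyano group. The step as drawn is `C[C@@:2]12[C@@H](C(F)(F)F)[C@H](C#N)[C@@H:3]([N:8]=[N:6]1)[N:9]=[N:5]2>>C[C:2]1=[N:6][N:8]=[CH:3][C@@H](C#N)[C@@H]1C(F)(F)F.[N:9]#[N:5]`.

B: Which bonds go?

A: C2-N5 and N9-C3 break. N5 and N9 leave as `N#N`, and `CC1=NN=C[C@@H](C#N)[C@@H]1C(F)(F)F` remains. The step drawn here, read from left to right, is a retro-Diels-Alder loss of dinitrogen from the bridged adduct of an azine and an alkene or allene.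

B: What would one expect from the structures alone?

A: The forecaster expected the loss of nitrogen to be easy. It reasoned that the transition state would be early, since the products would lie far below the reactant and the carbon-nitrogen bonds would need to stretch only partway.

B: And the two bonds, would they differ?

A: The forecaster argued that the methyl group on C2 would help that carbon let go of N5. It thought that the cyano group next to C3 would make C3 less willing to release N9. The forecaster concluded that C2-N5 would stretch ahead of N9-C3.

B: And would an intermediate appear?

A: The forecaster expected one transition state and one continuous descent, with no intermediate that would count as a separate stage.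

B: On what footing do the numbers stand?

A: The level is B3LYP-D3(BJ)/def2-SVP in the gas phase, the energies are given in electronic energy and a barrier is counted from the minimum at the reactant end of the path, unless something else is named. By bond order is meant the Wiberg bond order in the IAO basis.

B: Where does the transition state lie?

A: The transition state comes at 29% of the stretch of the path in which the bonds change. Turning to C2-N5 and N9-C3, once 29% of the stretch of the path in which the bonds change lies behind, the electronic energy at B3LYP-D3(BJ)/def2-SVP in the gas phase has come to 8.5 kcal/mol above the minimum at the reactant end of the path; C2-N5 measures 1.84 Å (bond order 0.54), N9-C3 measures 1.78 Å (0.60).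

B: How high is the climb?

A: The calculation yields a barrier that comes to 11.4 kcal/mol above the minimum at the reactant end of the path, in electronic energy at ωB97M-V/def2-TZVP//B3LYP-D3(BJ)/def2-SVP in the gas phase. Right beside it stands a barrier that comes to 8.5 kcal/mol above the minimum at the reactant end of the path, in electronic energy at B3LYP-D3(BJ)/def2-SVP in the gas phase. The blind forecast of 17.0 kcal/mol for the barrier in electronic energy above the minimum at the reactant end of the path at B3LYP-D3(BJ)/def2-SVP in the gas phase turned out 8.5 kcal/mol too high.

B: Do C2-N5 and N9-C3 change together or one after the other?

A: At the transition state, C2-N5 and N9-C3 are about equally far along. C2-N5 has made half of its change by 33% of the stretch of the path in which the bonds change. N9-C3 has made half of its change by 36% of that stretch. For the sequence along the path, the blind forecast that C2-N5 would change before N9-C3 along the path stays open: the calculation does not settle it.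

B: And the position of the transition state on the way?

A: The blind forecast that the transition state would be early does not hold: early or late is judged here by the bond orders: on average the two breaking bonds have come 41% of their way at the transition state (early under 40%, late over 60%), which makes it central; the place on the way, in per cent of the stretch, is a second measure.

B: How many stages?

A: The blind forecast that the path would run in one stage holds: the path has a single stage.

B: What do C2-N5 and N9-C3 look like further on?

A: Once 76% of the stretch of the path in which the bonds change lies behind, the electronic energy at B3LYP-D3(BJ)/def2-SVP in the gas phase has come to 12.2 kcal/mol below the minimum at the reactant end of the path; C2-N5 measures 2.27 Å (bond order 0.10), N9-C3 measures 2.27 Å (0.11). The point at 76% of that stretch is not the path's end: its energy stands 24.9 kcal/mol above the minimum at the product end of the path. The calculation gives a -37.1 kcal/mol reaction energy between the minima at the two ends of the path, in electronic energy at B3LYP-D3(BJ)/def2-SVP in the gas phase.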